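The forecaster could see the two drawn sides of the reaction `C[C:5](C)=[NH:9].O[CH2:7][CH2:2][NH2:4]>>[NH:4]=[CH2:2].C[C:5](C)([NH2:9])[CH2:7]O`, the list of bonds that change, and the method that was to be used. It could not see any geometry, any bond order or any energy. The structures themselves say this much. In the reactants `C[C:5](C)=[NH:9]` and `O[CH2:7][CH2:2][NH2:4]`, H4 sits on N4, and C7, the carbon that bears the hydroxyl group, is bonded to C2. In the products `[NH:4]=[CH2:2]` and `C[C:5](C)([NH2:9])[CH2:7]O`, the former H4 sits on N9 and C7 is bonded to C5, which carries two methyl groups. Between the two sides C5-C7 forms and N9-H4 forms, while C7-C2 breaks and H4-N4 breaks. The reacting atoms make a ring of six atoms at the transition state.

The forecaster reasoned that breaking an unactivated carbon-carbon single bond would be costly. It pictured C7 as handed from one carbon to another with poor overlap, and it thought that the hydroxyl group would give little help there. The forecaster argued that the lone pair on N4 and the accepting nitrogen N9 should ease the step somewhat. The two methyl groups on C5 were expected to make that carbon a poorer partner for attack. From all this a high barrier was expected. The forecaster judged that the kinds of bond consumed and created would balance, so that the two sides should differ little in energy. Both carbon-carbon contacts were therefore expected to be stretched at the transition state, with the forming one guessed somewhat longer than the breaking one. The forecaster concluded that two such comparable lengths should mean a central transition state.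

Bond orders (Wiberg, IAO basis) and IAO charges are ours, at B3LYP-D3(BJ)/def2-SVP on the geometries of the RGD1 data set. The saddle point and the energies are that set's own: electronic energies at B3LYP-D3/TZVP in the gas phase, each side as the set optimised it, each molecule on its own. The set assigned the saddle point to this reaction with a trained classifier, and it reports no path followed from it at a DFT level.

The geometry of the saddle point comes before the energies. For the new carbon-carbon contact the optimised structure has a C5-C7 distance of 2.59 Å at the transition state. On this length, the forecast of 2.20 Å for C5-C7 is 0.39 Å shorter than the calculated value. The other carbon-carbon contact of C7 shows a C7-C2 distance of 2.30 Å. The forecast of 2.10 Å for C7-C2 is 0.20 Å shorter than the calculated value. The hydrogen between the two nitrogen atoms stands at an N9-H4 distance of 1.07 Å and an H4-N4 distance of 1.67 Å.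

The bond orders describe the same picture in another currency. For the two contacts of C7, C5-C7 stands at 29% of its change in bond order, and C7-C2 stands at 62% of its change in bond order. For the two contacts of H4, N9-H4 stands at 77% of its change in bond order, and H4-N4 stands at 80% of its change in bond order. Over the whole set, the four forming and breaking bonds have made 62% of their change in bond order on average. As to where the saddle point stands between the two sides: the blind forecast that the transition state would be central does not hold: this is a late transition state.

The energies remain. Between reactants and products the data set has a 6.8 kcal/mol reaction energy. At this level, the separate products lie further above the separate reactants than the forecast of little difference in energy suggested. The back reaction faces a reverse barrier above the separate products that comes to 58.6 kcal/mol. In the forward direction the calculation gives a 65.3 kcal/mol barrier above the separate reactants. Against that figure, the blind forecast of 70.0 kcal/mol for the barrier lies 4.7 kcal/mol over the calculated value.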